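Where along its path does the saddle point of this step lie, and does the step go with its class?

Let us begin with the ring of atoms in which the bonds change, and with the reaction that holds it: `N#C[C:5]#[N+:4][O-:8].CC[C:1]#[C:6]C(=O)OC>>CC[c:1]1[o:8][n:4][c:5](C#N)[c:6]1C(=O)OC`. The step drawn here, read from left to right, is a 1,3-dipolar cycloaddition of a nitrile oxide to an alkyne. At the saddle point the reacting atoms form a ring of five atoms, and we can walk round it by label: C5, N4, O8, C1, C6, and back to C5. Three of those atoms come from one molecule and two from the other. Both molecules are open chains as drawn, with no ring in either.

Take the nitrile oxide, `N#C[C:5]#[N+:4][O-:8]`. Its reacting atoms run in a line of bonds from C5 through N4 to O8. C5 and N4 are joined by a triple bond, N4 carries the formal positive charge, and O8 carries the formal negative charge. C5 has one further substituent, a cyano group, and the product still has that group there.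

Now the alkyne, `CC[C:1]#[C:6]C(=O)OC`. Its two reacting atoms are C1 and C6, joined by a triple bond. C1 bears an ethyl group, attached through its methylene end. C6 bears a methyl ester group, attached through its carbonyl carbon. The two ends of this triple bond carry different groups, and the labels tell us which end meets which atom of the nitrile oxide.

The drawn product, `CC[c:1]1[o:8][n:4][c:5](C#N)[c:6]1C(=O)OC`, gives that connection. Two new bonds form. C5-C6 forms between the cyano-bearing carbon and the ester-bearing carbon, and O8-C1 forms between the oxygen and the ethyl-bearing carbon. C5-N4 drops to a double bond and C6-C1 drops to a double bond, when the product's ring is drawn with localised bonds. N4 and O8 stay joined to each other, now as neighbours in that ring.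

Read round the product once more. O8 is bonded to N4 and C1. C1 holds the ethyl group. C6 stands between C1 and C5 and holds the ester group. C5 stands next to N4 and holds the cyano group. All three ring carbons carry a group.

How far a bond has come means the share that it has made of its change in Wiberg bond order between the path's two ends; energies are electronic, at B3LYP-D3(BJ)/def2-SVP, in the gas phase, counted from the complex of the two partners. The step has a barrier of 16.8 kcal/mol and a reaction energy of -77.8 kcal/mol. The saddle point in numbers: C5-C6 2.25 Å (bond order 0.24) and O8-C1 2.36 Å (bond order 0.18). 18%: so far, on the mean, the two forming bonds have come at the saddle point; over 118 steps of the class, computed alike, the median is 18%, and the middle eight tenths run from 16% to 20%: this step lies inside that span. Cut in two at their median reaction energy, -76.2 kcal/mol, these steps part so: the more downhill half has its saddle points at a median of 17%, the other half at 19%: in this class the bonds have come less far at the saddle points of the more downhill steps; this step is of the more downhill half. Three classes, computed alike and ordered by their median reaction energies, each with that median and, behind it, the median of how far the bonds have come at its saddle points: this step's own class, 118 steps: -76.2 kcal/mol, 18%; 90 steps of the kind a [3,3]-sigmatropic rearrangement of an allylic imidate to an amide (the Overman type): -19.1 kcal/mol, 45%; 45 steps of the kind a loss of dihydrogen from a cyclohexa-1,4-diene to an arene: -3.4 kcal/mol, 47%. Within 2 points of the median of this step's class: there lie eight of ten or more of its steps, and so much a next step of the class has to allow for; less far the more downhill that next step is. On the same geometries the more reliable ωB97M-V/def2-TZVP puts this step's reaction energy about 8 kcal/mol lower than B3LYP-D3(BJ)/def2-SVP does, which would make it about -86 kcal/mol. At ωB97M-V/def2-TZVP the median reaction energy for this step's class would be about -82 kcal/mol in place of -76.2 kcal/mol.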